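`C[C@@:1]1(c2cccc([N+](=O)[O-])c2)[CH2:8][C:9](=O)[O:2]1`

Which bonds have to be broken and made among C1, O2, C8 and C9? You can read them off this reaction: `C[C@@:1]1(c2cccc([N+](=O)[O-])c2)[CH2:8][C:9](=O)[O:2]1>>C[C:1](c1cccc([N+](=O)[O-])c1)=[CH2:8].O=[C:9]=[O:2]`. As drawn, from left to right, this step is a loss of carbon dioxide from a beta-lactone ([2+2] cycloreversion to an alkene).

Take the reactant apart with me. You have a ring of four atoms, running C1, C8, C9, O2 and back to C1. C1 is a quaternary carbon: beyond its two ring bonds it bears a methyl group and a benzene ring, and that benzene ring carries a nitro group in the meta position. With four different groups on it, C1 is a stereocentre. C8 is a methylene carbon with its two hydrogens. C9 is the carbonyl carbon of the lactone, with an oxygen outside the ring double-bonded to it, and O2 is the ring oxygen that links C9 to C1.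

What has to go? Two ring bonds break: C8-C9, carbon to carbon, and C1-O2, carbon to oxygen. These two bonds share no atom, and cutting both leaves two fragments, C1 with C8 and C9 with O2. What is made? No atoms that were apart become bonded. C8-C1 rises to a double bond, and O2-C9 rises to a double bond.

What do you get? An alkene, `[CH2:8]=[C:1](C)c1cccc([N+](=O)[O-])c1`, with a methylene end at C8 and with C1 bearing the methyl group and the nitrophenyl ring, and carbon dioxide, `O=[C:9]=[O:2]`, with two double bonds to oxygen at C9.

Geometries from B3LYP-D3(BJ)/def2-SVP; on them electronic energies in the gas phase, barriers from the reactant at its lowest located minimum. This step's barrier is 32.4 kcal/mol at B3LYP-D3(BJ)/def2-SVP and 38.9 kcal/mol at ωB97M-V/def2-TZVP: it moves by +6.5 kcal/mol. The class's own record, 166 steps computed alike: a median move of +6.4 kcal/mol, eight of ten from +4.3 kcal/mol to +8.0 kcal/mol: this step lies inside that span. A next step of this class computed alike: its barrier at B3LYP-D3(BJ)/def2-SVP plus the class's median, give or take 2.1 kcal/mol, is what to expect at ωB97M-V/def2-TZVP: it held in eight of ten or more of these steps. On this step itself 32.4 kcal/mol with the median added gives 38.8 kcal/mol, 0.1 kcal/mol from the 38.9 kcal/mol at ωB97M-V/def2-TZVP: within that allowance.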